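`C1COC([C:1]2=[CH:4][CH2:3]O[CH2:5]2)O1`

A: C1 carries the acetal group and is double-bonded to C4. C5 stands next to C1, C3 stands next to C4, and both C3 and C5 are bonded to the ring oxygen. The reactant `[CH:4]1=[C:1](C2OCCO2)[CH2:5]O[CH2:3]1` has a five-membered ring holding one oxygen.

B: What leaves, and what remains?

A: H3 comes off C3 and H5 comes off C5. H5-H3 forms, while H5-C5 and C3-H3 break. In the ring, C5-C1 rises to a double bond, C4-C3 rises to a double bond, and C1-C4 drops to a single bond. What remains is the furan `[cH:3]1[cH:4][c:1](C2OCCO2)[cH:5]o1`, with the acetal group still on C1, and the other product is dihydrogen.

B: What would one expect from the structures alone?

A: The forecaster pictured one cyclic transition state with both bonds to carbon stretched and H5-H3 partly formed. It reasoned that the loss of both hydrogens would run in a single kinetic stage.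

B: Would the acetal group on C1 tip the order of the two breaking bonds?

A: The forecaster thought that the group should loosen H5-C5 slightly sooner, since that bond starts from the carbon beside C1. The forecaster judged the effect small, and it expected C3-H3 and H5-C5 to change together.

B: And where would the transition state lie along the path?

A: The forecaster reasoned that the transition state would need substantial H5-H3 bonding and ring flattening. The forecaster concluded that the transition state would be central, with the product geometry still to come.

B: How high would the climb be?

A: The forecaster argued that two strong bonds to carbon would have to break in the same event. It expected the developing furan ring to keep the barrier below the bare cost of those two breaks.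

B: Then let us go to the calculation. What conventions apply?

A: For the energies, unless something else is named, an energy here is an electronic energy at B3LYP-D3(BJ)/def2-SVP in the gas phase, and a barrier is counted from the minimum at the reactant end of the path. For the bonds, by bond order is meant the Wiberg bond order in the IAO basis, by charge the IAO charge.

B: How high is the top of the path?

A: The calculation finds a 50.9 kcal/mol barrier in electronic energy above the minimum at the reactant end of the path at B3LYP-D3(BJ)/def2-SVP in the gas phase. Beside it stands a 53.5 kcal/mol barrier in electronic energy above the minimum at the reactant end of the path at ωB97M-V/def2-TZVP//B3LYP-D3(BJ)/def2-SVP in the gas phase. As to the height, the blind forecast of 52.0 kcal/mol for the barrier in electronic energy above the minimum at the reactant end of the path at B3LYP-D3(BJ)/def2-SVP in the gas phase was 1.1 kcal/mol too high, which counts as a hit.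

B: Where on the path does that top stand?

A: The transition state lies at 37% of the stretch of the path in which the bonds change. The blind forecast that the transition state would be central holds: judged by how far the bond changes have come, the transition state is central.

B: How do the two breaking bonds compare at that point, and over the path as a whole?

A: C3-H3 and H5-C5 are about equally far along at the transition state. The blind forecast that the two bonds would change together along the path holds: along the path C3-H3 and H5-C5 change together.

B: What should we look at once the top is passed?

A: The three bonds around the two leaving hydrogens are the ones to watch. Then 48% into the stretch of the path in which the bonds change, the electronic energy at B3LYP-D3(BJ)/def2-SVP in the gas phase stands at 47.9 kcal/mol above the minimum at the reactant end of the path; H5-H3 is 0.92 Å long (bond order 0.61), H5-C5 is 1.62 Å long (0.29), C3-H3 is 1.63 Å long (0.29).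

B: And close to the product end, what do those same three bonds look like?

A: There 91% into that stretch the energy stands at 26.2 kcal/mol; H5-H3 is 0.77 Å long (bond order 0.91), H5-C5 is 2.04 Å long (0.06), C3-H3 is 2.05 Å long (0.06).

B: And the shape of the whole path?

A: The blind forecast that the path would run in one stage holds: the path runs in one stage.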